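`C[C@@H:8](c1c(F)c(F)c(F)c(F)c1F)[OH:5].C[N:1]=[CH2:3]>>C[C:8](c1c(F)c(F)c(F)c(F)c1F)=[O:5].C[NH:1][CH3:3]`

`C[C@@H:8](c1ccoc1)[OH:5].C[N:1]=[CH2:3]>>C[C:8](c1ccoc1)=[O:5].C[NH:1][CH3:3]`

As drawn, from left to right, either reaction is an uncatalysed transfer of two hydrogens from an alcohol to an imine.

Same in both: the imine partner, with a methylene end C3 doubly bonded to N1 and a methyl group on N1. Also the same is the core of the alcohol, a secondary alcohol whose carbinol carbon C8 carries a methyl group, the hydroxyl oxygen O5 with its hydrogen H5, and the hydrogen H8. The bond changes are shared too. H8-C3 and H5-N1 form; H8-C8 and O5-H5 break. C8-O5 rises to a double bond and C3-N1 drops to a single bond.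

The one thing changed is the ring on C8. In the pentafluorophenyl member it is a six-membered carbon ring with fluorine on each of the five ring carbons that are free. In the 3-furyl member it is a five-membered ring of four carbons and one oxygen, tied to C8 through a ring carbon that is one atom removed from the ring oxygen. Either way, the group sits directly on C8, an atom that loses its bond to H8, while the ring's other atoms lie further off.

Products: the pentafluorophenyl member gives methyl pentafluorophenyl ketone, the 3-furyl member gives methyl 3-furyl ketone, and both give dimethylamine, where N1 carries the former H5 and C3 has become a methyl group holding the former H8.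

Either member's barrier starts from the separated molecules; at 1.0 kcal/mol or less a gap counts as too close to call; the kind of energy and the medium stay the same throughout: electronic energy, in the gas phase; each structure is the one optimised at B3LYP-D3(BJ)/def2-SVP, whatever the level of its energy.

For the pentafluorophenyl member the barrier at B3LYP-D3(BJ)/def2-SVP is 17.7 kcal/mol, for the 3-furyl member it is 16.1 kcal/mol: the two lie 1.6 kcal/mol apart, and the 3-furyl member has the lower barrier.

The barriers at B3LYP-D3(BJ)/def2-TZVP are 23.0 kcal/mol for the pentafluorophenyl member and 21.3 kcal/mol for the 3-furyl member; the 3-furyl member's is the lower by 1.7 kcal/mol.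

The pentafluorophenyl member's barrier moves by +5.3 kcal/mol from B3LYP-D3(BJ)/def2-SVP to B3LYP-D3(BJ)/def2-TZVP, the 3-furyl member's by +5.2 kcal/mol; the 3-furyl member's barrier less the pentafluorophenyl member's makes a gap of -1.6 kcal/mol before the change and of -1.7 kcal/mol after, a move of 0.1 kcal/mol.

Among 192 counted pairs that 189 reactions of the class form, 5.8 kcal/mol is the median size of a barrier's move and 0.3 kcal/mol that of a gap's; eight of ten gaps move by 0.8 kcal/mol or less; where the gap is called at B3LYP-D3(BJ)/def2-SVP, in 103 pairs, the order holds at B3LYP-D3(BJ)/def2-TZVP in 87, turns in none and is too close to call in 16; the class's count takes in this pair too.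

For a further pair of this class, the gap at B3LYP-D3(BJ)/def2-TZVP is estimated as the gap at B3LYP-D3(BJ)/def2-SVP, plus or minus 0.8 kcal/mol in eight cases of ten; a single barrier is another matter: its median move, 5.8 kcal/mol, is at least twice the gap's, 0.3 kcal/mol; how true either level is lies outside these numbers.

With 0.1 kcal/mol, the move of this pair's gap lies within the allowance of 0.8 kcal/mol; and the order stands: the lower barrier is the 3-furyl member's at B3LYP-D3(BJ)/def2-SVP and at B3LYP-D3(BJ)/def2-TZVP.

How often such an estimate holds was counted on some computed cases of the class; for further cases it may hold less often.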